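`O=c1o[cH:5][cH:3][cH:7][cH:6]1.COC(OC)[CH:8]=[CH2:4]>>COC(OC)[C@H:8]1[C@@H:6]2C(=O)O[C@@H:5]([CH:3]=[CH:7]2)[CH2:4]1`

`O=c1o[cH:5][cH:3][cH:7][cH:6]1.Cc1ccc([CH:8]=[CH2:4])cc1>>Cc1ccc([C@H:8]2[C@@H:6]3C(=O)O[C@@H:5]([CH:3]=[CH:7]3)[CH2:4]2)cc1`

The two reactions drawn here belong to one class: read from left to right, each is a Diels-Alder reaction of a 2-pyrone with an alkene.

One group separates the dimethoxymethyl member from the 4-methylphenyl member: the substituent on C8 of the alkene. In the dimethoxymethyl member, C8 carries a carbon that bears one hydrogen and two methoxy groups. In the 4-methylphenyl member, C8 carries a benzene ring with a methyl group at the position opposite the point of attachment. The rest of the two drawings is shared. The pyrone is a six-membered lactone ring whose four labelled carbons run C5, C3, C7, C6, with C5 attached to the ring oxygen and C6 attached to the carbonyl carbon. As drawn, double bonds join C5 to C3 and C7 to C6. The alkene double bond is C8-C4, and C4 is an unsubstituted methylene end. Two bonds form, C6-C8 and C5-C4, and no bond breaks outright. C8-C4 drops to a single bond, as do C3-C5 and C6-C7, while C7-C3 rises to a double bond. The varied group therefore stands directly on a reacting atom, C8, which gains the bond to C6. Each product is a bicyclic lactone: a six-membered carbocycle through C5, C3, C7, C6, C8 and C4, bridged between C5 and C6 by the carbonyl carbon and the ring oxygen.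

The kind of energy and the level stay the same throughout: electronic energy, at B3LYP-D3(BJ)/def2-SVP; no lower barrier is named where the two lie within 1.0 kcal/mol; no structure is optimised anew in the solvent model: the geometries are the gas-phase ones; a barrier means, for both members, the height above the separated molecules.

The barriers in the gas phase are 14.6 kcal/mol for the dimethoxymethyl member and 13.3 kcal/mol for the 4-methylphenyl member; the 4-methylphenyl member's is the lower by 1.3 kcal/mol.

In a conductor-like polarizable continuum model of acetonitrile the barrier is 15.0 kcal/mol for the dimethoxymethyl member and 13.3 kcal/mol for the 4-methylphenyl member; between the two lies a gap of 1.7 kcal/mol, the 4-methylphenyl member being the lower.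

The barriers move by +0.4 kcal/mol for the dimethoxymethyl member and by 0.0 kcal/mol for the 4-methylphenyl member between the gas phase and the conductor-like model of acetonitrile; the gap between the two, counted as the 4-methylphenyl member's barrier less the dimethoxymethyl member's, changes from -1.3 kcal/mol to -1.7 kcal/mol, by 0.4 kcal/mol.

Across 183 counted pairs of 132 reactions in this class, a single barrier moves by a median of 0.6 kcal/mol, the gap of a pair by a median of 0.6 kcal/mol, signs left aside; eight of ten gaps stay within 1.2 kcal/mol; where the gap is called in the gas phase, in 132 pairs, the order holds in the conductor-like model of acetonitrile in 114, turns in none and is too close to call in 18; this pair is among those counted.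

With a further pair of the class in view, the gap in the conductor-like model of acetonitrile is usually found within 1.2 kcal/mol of the gap in the gas phase; a barrier's own median move, 0.6 kcal/mol, does not exceed a gap's 0.6 kcal/mol; how true the continuum model is lies outside these numbers.

Worked on this pair: a move of 0.4 kcal/mol, within the allowance of 1.2 kcal/mol; the order of the two holds, with the 4-methylphenyl member the lower in the gas phase as in the conductor-like model of acetonitrile.

How often such an estimate holds was counted on some computed cases of the class; for further cases it may hold less often.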